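In `CC(=O)[C:7]#[N+:8][O-:9].C[C:3]#[C:6]C#N>>CC(=O)[c:7]1[n:8][o:9][c:6](C#N)[c:3]1C`, an acetyl group sits on C7 of one reactant, while the other carries a methyl group on C3 and a cyano group on C6. The step drawn here, read from left to right, is a 1,3-dipolar cycloaddition of a nitrile oxide to an alkyne.

The nitrile oxide `CC(=O)[C:7]#[N+:8][O-:9]` presents a chain of three reacting atoms. C7 is triple-bonded to N8, which carries the formal positive charge, and N8 is singly bonded to O9, which carries the formal negative charge. The carbonyl carbon of the acetyl group is bonded directly to C7. The alkyne `C[C:3]#[C:6]C#N` has its triple bond between C3 and C6, and its two ends differ as drawn: C3 bears the methyl group and C6 bears the cyano group, whose own carbon-nitrogen triple bond is drawn unchanged in the product. No hydrogen sits on C3, C6 or C7.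

Two bonds form, each joining an end of the chain to an end of the alkyne. C7-C3 joins the carbon of the nitrile oxide to the methyl-bearing carbon, and O9-C6 joins its oxygen to the cyano-bearing carbon. At the saddle point the reacting atoms form a ring of five atoms. No atom leaves either molecule.

The product `CC(=O)[c:7]1[n:8][o:9][c:6](C#N)[c:3]1C` is a single molecule with a ring closed by the new bonds C7-C3 and O9-C6. In it, C7 bears the acetyl group, C3 the methyl group and C6 the cyano group; N8 and O9 are bonded to each other and carry no formal charge, and the triple bonds C7-N8 and C3-C6 of the reactants are drawn as ring bonds.

Electronic energies in the gas phase, barriers from the separated molecules; both levels on geometries from B3LYP-D3(BJ)/def2-SVP. This step's barrier reads 17.8 kcal/mol at M06-2X/def2-TZVP and 15.3 kcal/mol at ωB97M-V/def2-TZVP, a move by -2.5 kcal/mol. Over 111 steps of the class, computed alike, that change has a median of -2.9 kcal/mol; its middle eight tenths run from -3.8 kcal/mol to -1.5 kcal/mol: this step lies inside that span. Add the class's median to a barrier at M06-2X/def2-TZVP: in eight of ten or more of these steps the sum lay within 1.4 kcal/mol of the barrier at ωB97M-V/def2-TZVP; on a next step of the class allow for as much. On this step itself 17.8 kcal/mol with the median added gives 14.9 kcal/mol, 0.4 kcal/mol from the 15.3 kcal/mol at ωB97M-V/def2-TZVP: within that allowance; without the median added the miss is 2.5 kcal/mol; this step is one of the 111 steps counted.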